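Start with what sits on the reacting atoms in this drawing: `CC(C)(C)c1cccc(-[c:6]2[n:3][s:5][c:7](=O)[o:4]2)c1>>CC(C)(C)c1cccc([C:6]#[N+:3][S-:5])c1.O=[C:7]=[O:4]`. As drawn, from left to right, this step is a loss of carbon dioxide from a 1,3,4-oxathiazol-2-one to a nitrile sulfide.

What do you see on the left? You see one molecule: a five-membered ring that carries a phenyl ring as its substituent. What is attached to C6? C6 bears that phenyl ring directly, and its two ring neighbours are N3 and O4. Look further out on the phenyl ring and you find a tert-butyl group, with one ring carbon between its point of attachment and the carbon joined to C6. What is attached to C7? C7 bears a carbonyl oxygen outside the ring, and its two ring neighbours are S5 and O4. N3 and S5 are bonded to each other, and that closes the ring.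

What do you see on the right? You now have two molecules. One of them, `CC(C)(C)c1cccc([C:6]#[N+:3][S-:5])c1`, is an open chain that runs from the phenyl ring through C6 and N3 and ends at S5. N3 carries a positive formal charge and S5 a negative one. The other, `O=[C:7]=[O:4]`, is carbon dioxide, built around C7.

Which bonds are gone? Two ring bonds are gone: C6-O4 and S5-C7. Are any two atoms joined on the right that were apart on the left? None are. What is new lies in the drawn bonds between atoms that were already neighbours. C6-N3 is a triple bond on the product side, and C7-O4 is a double bond.

Reaction energies are differences between the separate, relaxed molecules of the two sides; all energies are electronic energies in the gas phase; both levels are run on one set of geometries, from B3LYP-D3(BJ)/def2-SVP. For this step the calculation gives a reaction energy of 14.5 kcal/mol at B3LYP-D3(BJ)/def2-SVP and of 11.4 kcal/mol at B3LYP-D3(BJ)/def2-TZVP: the reaction energy shifts by -3.1 kcal/mol. Within the class, over 261 counted steps, the shift has a median of -2.9 kcal/mol, eight of ten from -3.2 kcal/mol to -2.2 kcal/mol; among those counted, this step lies inside that span. Given a further step of the class, the estimate of the reaction energy at B3LYP-D3(BJ)/def2-TZVP is the value at B3LYP-D3(BJ)/def2-SVP less 2.9 kcal/mol, allowing 0.7 kcal/mol, as far as that span reaches from the median; such a margin covers the move from one level to the other and says nothing of the error left at the second. For this step the rule yields 14.5 kcal/mol less 2.9 kcal/mol, that is 11.6 kcal/mol; the calculation at B3LYP-D3(BJ)/def2-TZVP has 11.4 kcal/mol; the difference, 0.2 kcal/mol, is inside the margin. With the geometries unchanged, a better level, ωB97M-V/def2-TZVP, gives this step a reaction energy of +21.6 kcal/mol.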